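Start at the reactant end of the path and trust only what is drawn. The step in question is `CO[C:9]1=[N:8][C@H:4](c2cccc([N+](=O)[O-])c2)[CH2:6]1>>CO[C:9](/[N:8]=[CH:4]\c1cccc([N+](=O)[O-])c1)=[CH2:6]`. As drawn, from left to right, this step is a four-electron ring opening of a 1-azetine.

What does the drawing itself commit to? The reactant holds a four-membered ring with one carbon-nitrogen double bond in it. Its ring atoms are C9, N8, C4 and C6. C9 carries the methoxy group, C4 carries a hydrogen and the nitrophenyl group, and C6 is a methylene carbon joined to both C4 and C9. The product is an open chain: the methoxy group stays on C9, the nitrophenyl group stays on C4, and C6 is a terminal methylene end. Read bond by bond, the drawing demands four changes. C6-C4 breaks. C6-C9 rises to a double bond. N8-C4 rises to a double bond. C9-N8 drops to a single bond.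

That much is bookkeeping, and it leaves the real matters open. How high does the path climb? Where along it does the transition state stand? Do the four changes come in separate stages?

Two conventions govern every number from here on: the level is B3LYP-D3(BJ)/def2-SVP in the gas phase and the energies are given in electronic energy, unless something else is named; a barrier is counted from the minimum at the reactant end of the path. Also, by bond order is meant the Wiberg bond order in the IAO basis.

Where, then, does the transition state sit? The transition state lies at 45% of the stretch of the path in which the bonds change. And what do the bonds themselves say of that position? Judged by how far the bond changes have come, the transition state is central. At what place does C6-C4, the one bond that breaks, reach the midpoint of its change? C6-C4 reaches half of its change at 44% of the stretch of the path in which the bonds change. Do the changes fall into separate stages? Along the path the bonds change in one stage.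

A position is still an abstraction. Look at C6-C4 itself. How long is it, and how much bond order remains? 45% into the stretch of the path in which the bonds change, the electronic energy at B3LYP-D3(BJ)/def2-SVP in the gas phase stands at 36.7 kcal/mol above the minimum at the reactant end of the path; C6-C4 is 2.23 Å long (bond order 0.49). How high is the climb, and does a second level of theory leave it standing? The calculation puts it at a barrier of 36.7 kcal/mol in electronic energy above the minimum at the reactant end of the path at B3LYP-D3(BJ)/def2-SVP in the gas phase, next to a barrier of 42.5 kcal/mol in electronic energy above the minimum at the reactant end of the path at ωB97M-V/def2-TZVP//B3LYP-D3(BJ)/def2-SVP in the gas phase.

Go on along the path and stay with C6-C4. Is any bond order left there by the close of the stretch? 99% into the stretch of the path in which the bonds change, the electronic energy at B3LYP-D3(BJ)/def2-SVP in the gas phase stands at 14.8 kcal/mol above the minimum at the reactant end of the path; C6-C4 is 2.74 Å long (bond order 0.09). The point at 99% of that stretch is not the path's end: its energy stands 8.7 kcal/mol above the minimum at the product end of the path. The calculation gives a reaction energy in electronic energy between the minima at the two ends of the path at B3LYP-D3(BJ)/def2-SVP in the gas phase that comes to 6.1 kcal/mol.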